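Start from the ring. In `Cl[C:8]([CH:5]=[CH2:1])=[CH2:7].C/[CH:9]=[CH:4]/C=O>>C[C@H:9]1[CH2:1][CH:5]=[C:8](Cl)[CH2:7][C@@H:4]1C=O` the reacting atoms form a ring of six atoms at the saddle point: C1, C5, C8, C7, C4 and C9.

Reading the left side: `Cl[C:8]([CH:5]=[CH2:1])=[CH2:7]` has C5 double-bonded to C1 and C8 double-bonded to C7, with the chlorine on C8. Its partner `C/[CH:9]=[CH:4]/C=O` has C9 double-bonded to C4, a methyl group on C9 and the formyl group on C4. On the right, `C[C@H:9]1[CH2:1][CH:5]=[C:8](Cl)[CH2:7][C@@H:4]1C=O` is a six-membered ring carrying the methyl group on C9, the formyl group on C4 and the chlorine on C8. Two bonds form: C1-C9 forms and C7-C4 forms. C5-C8 rises to a double bond. C1-C5 drops to a single bond, C8-C7 drops to a single bond and C9-C4 drops to a single bond. The step drawn here, read from left to right, is a Diels-Alder reaction.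

The saddle point is endo, with the formyl group as the reference group, and s-cis. It and the minima on both sides were optimised at B3LYP-D3(BJ)/def2-SVP in the gas phase. Every other level here is a single point on those geometries. Open for now: how high is the barrier at each level, what is the reaction energy at each, and how far does each barrier stand from the one at the optimisation level?

For reading the numbers in these notes: unless the sentence names something else, read every energy as electronic energy at B3LYP-D3(BJ)/def2-SVP in the gas phase and every barrier as measured from the separated molecules. The calculation gives a 13.1 kcal/mol barrier above the separated molecules, in electronic energy at B3LYP-D3(BJ)/def2-SVP in the gas phase. What does B3LYP/6-31G(d) give for this saddle point? On those geometries the step has a 23.3 kcal/mol barrier above the separated molecules, in electronic energy at B3LYP/6-31G(d)//B3LYP-D3(BJ)/def2-SVP in the gas phase. Next, keep the dispersion-corrected name and change the basis set: on the same geometries the step has a 17.5 kcal/mol barrier above the separated molecules, in electronic energy at B3LYP-D3(BJ)/def2-TZVP//B3LYP-D3(BJ)/def2-SVP in the gas phase. Then another functional name on that basis set, and here the step has an 18.9 kcal/mol barrier above the separated molecules, in electronic energy at M06-2X/def2-TZVP//B3LYP-D3(BJ)/def2-SVP in the gas phase.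

Now the two sides of the equation, taken as separate molecules, with the levels in the same sequence. The optimisation level comes with a reaction energy of -42.4 kcal/mol between the separate, relaxed molecules of the two sides, in electronic energy at B3LYP-D3(BJ)/def2-SVP in the gas phase. The first of the other levels comes with a reaction energy of -33.4 kcal/mol between the separate, relaxed molecules of the two sides, in electronic energy at B3LYP/6-31G(d)//B3LYP-D3(BJ)/def2-SVP in the gas phase. The second has a reaction energy of -34.2 kcal/mol between the separate, relaxed molecules of the two sides, in electronic energy at B3LYP-D3(BJ)/def2-TZVP//B3LYP-D3(BJ)/def2-SVP in the gas phase. The third has a reaction energy of -41.7 kcal/mol between the separate, relaxed molecules of the two sides, in electronic energy at M06-2X/def2-TZVP//B3LYP-D3(BJ)/def2-SVP in the gas phase.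

Back to the barrier, and to the shift of each of these levels against the optimisation level, in that same sequence once more. Going from B3LYP-D3(BJ)/def2-SVP to B3LYP/6-31G(d)//B3LYP-D3(BJ)/def2-SVP, in electronic energy in the gas phase, raises the barrier, counted from the separated molecules, by 10.2 kcal/mol. For the second of them, going from B3LYP-D3(BJ)/def2-SVP to B3LYP-D3(BJ)/def2-TZVP//B3LYP-D3(BJ)/def2-SVP, in electronic energy in the gas phase, raises the barrier, counted from the separated molecules, by 4.4 kcal/mol. And for the third, going from B3LYP-D3(BJ)/def2-SVP to M06-2X/def2-TZVP//B3LYP-D3(BJ)/def2-SVP, in electronic energy in the gas phase, raises the barrier, counted from the separated molecules, by 5.8 kcal/mol.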